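The forecaster thought of one cyclic transfer on seeing these two structures. I fix the structures before I follow that thought. Partner A is `C=[N:8][CH:1](N)[OH:5]`, which bears C1, O5, H5 and N8, and partner B is `[CH2:4]=[CH:3]C`, which bears C3 and C4. In partner B a double bond joins C3 and C4, and C3 carries the methyl group. In partner A, C1 carries an amino group and the hydroxyl group of O5 and H5. C1 also carries N8, and N8 is double bonded to a methylene end. I list the changes. C3-N8 forms. C4-H5 forms. H5-O5 breaks. N8-C1 breaks. C1-O5 rises to a double bond. C3-C4 drops to a single bond. I commit to the ring: C3, C4, H5, O5, C1 and N8 make six atoms at the transition state.

Now the forecaster's reasoning. The forecaster reasoned that the alkene would be a poor acceptor, since it should have no polarization to help the nitrogen. The forecaster reasoned that H5 would have to move across a long arc to C4. The forecaster reasoned that the stable amide should lower the cost. The forecaster concluded that this gain would be too small to remove the cost of a cyclic rearrangement on a simple alkene. The forecaster expected a fairly symmetric six-membered arrangement. It reasoned that C3-N8 would stay long because the nitrogen should be a weak nucleophile toward this alkene. It reasoned that C4-H5 would stand partway to its final bond. The forecaster assumed a moderate driving force. It reasoned that bond making and bond breaking would balance, and that the transition state should lie centrally between reactants and products.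

I turn to the calculation. The level is ωB97M-V/def2-TZVP//B3LYP-D3(BJ)/def2-SVP in the gas phase and the energies are given in electronic energy, unless something else is named; a barrier is counted from the separated molecules. First the two ends of the step. The calculation finds a -23.4 kcal/mol reaction energy in electronic energy between the separate, relaxed molecules of the two sides at ωB97M-V/def2-TZVP//B3LYP-D3(BJ)/def2-SVP in the gas phase. How high is the climb in the calculation? The barrier in electronic energy above the separated molecules in the gas phase, always with the saddle point and the minima on both sides as optimised at B3LYP-D3(BJ)/def2-SVP, comes to 36.5 kcal/mol at B3LYP-D3(BJ)/def2-SVP, 43.3 kcal/mol at M06-2X/def2-TZVP and 44.3 kcal/mol at ωB97M-V/def2-TZVP. The blind forecast of 36.0 kcal/mol for the barrier in electronic energy above the separated molecules at ωB97M-V/def2-TZVP//B3LYP-D3(BJ)/def2-SVP in the gas phase came out 8.3 kcal/mol too low.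

I break the climb into its parts. The 11.6 kcal/mol of electronic energy to distort partner A, the 30.7 kcal/mol of electronic energy to distort partner B and the electronic interaction energy of -5.8 kcal/mol between them add up to the barrier of 36.5 kcal/mol in electronic energy above the separated molecules at B3LYP-D3(BJ)/def2-SVP in the gas phase. The electronic distortion energy of partner B at B3LYP-D3(BJ)/def2-SVP in the gas phase, 30.7 kcal/mol, is larger than that of partner A, 11.6 kcal/mol.

Now the geometry. Two distances frame the new bond to nitrogen: a C3-N8 distance of 1.46 Å at the product end of the path and a C3-N8 distance of 1.63 Å at the transition state. The forecast of 2.05 Å for C3-N8 came out 0.42 Å too long. The new bond to carbon comes next, with a C4-H5 distance of 1.10 Å at the product end of the path and a C4-H5 distance of 1.90 Å at the transition state. The forecast of 1.40 Å for C4-H5 came out 0.50 Å too short. For the breaking bonds I set the reactant end beside the saddle point. The optimised path has an H5-O5 distance of 0.97 Å at the reactant end of the path and an H5-O5 distance of 1.01 Å at the transition state. It also has an N8-C1 distance of 1.46 Å at the reactant end of the path and an N8-C1 distance of 1.55 Å at the transition state.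

I need a yardstick for charge and bond order. Here charges are IAO charges and bond orders are Wiberg bond orders in the IAO basis, at B3LYP-D3(BJ)/def2-SVP. I ask where the charge goes. Partner A has given up 0.23 e of charge at the transition state, and partner B has taken up 0.23 e of charge at the transition state. I check two atoms at the reactant end of the path and at the transition state. N8 has -0.28 e on N8 at the reactant end of the path and -0.08 e on N8 at the transition state. C4 has -0.31 e on C4 at the reactant end of the path and -0.60 e on C4 at the transition state.

My last question: how far has each bond come? C3-N8 stands at 73% of its change in bond order. C4-H5 stands at 15% of its change in bond order, H5-O5 stands at 15% of its change in bond order, and N8-C1 stands at 15% of its change in bond order. On average the four forming and breaking bonds stand at 30% of their change in bond order, with a synchronicity of 0.51 at the transition state. With C3-N8 well ahead of the others, the arrangement is less symmetric than the forecaster expected. The blind forecast that the transition state would be central does not hold: the saddle point is early.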